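`CC(C)[C:5]#[N+:7][O-:1].CO[C:9]#[CH:2]>>CO[c:9]1[o:1][n:7][c:5](C(C)C)[cH:2]1`

`CC(C)[C:5]#[N+:7][O-:1].CC(C)[C:9]#[CH:2]>>CC(C)[c:5]1[n:7][o:1][c:9](C(C)C)[cH:2]1`

Taken from left to right as drawn, each of the two reactions is a 1,3-dipolar cycloaddition of a nitrile oxide to an alkyne.

One group separates the two structures: on C9 the methoxy member has a methoxy group, the isopropyl member an isopropyl group. On the left-hand side of both members stands the nitrile oxide, with C5 triply bonded to N7, N7 bonded to O1, a positive charge on N7, a negative charge on O1 and an isopropyl group on C5. Beside it stands the alkyne, with C9 triply bonded to C2 and a hydrogen on C2. The right-hand side is one molecule, a five-membered ring running O1, N7, C5, C2, C9 and back to O1. Two bonds are new there: C5-C2 and O1-C9. No two atoms joined on the left are parted on the right. The triple bonds C5-N7 and C2-C9 are gone, and both pairs of atoms are now joined by ring bonds. The formal charges on N7 and O1 are gone as well. The changed group sits directly on C9, an atom whose bonds change, on both sides of the reaction. On the left C9 is an alkyne carbon; on the right it is a ring carbon bonded to O1 and C2. The methoxy group is attached through its oxygen, the isopropyl group through its central carbon.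

The reaction energies compared are electronic ones, from the single level B3LYP-D3(BJ)/def2-SVP; a reaction energy is, for both members, the difference between the separate, relaxed molecules of the two sides, left-hand side subtracted from right-hand side; the four numbers rest on the structures optimised in the gas phase; a difference of 1.0 kcal/mol or less is too close to call; above that, the lower reaction energy is the more negative or less positive one.

The methoxy member has a reaction energy of -90.9 kcal/mol in the gas phase, the isopropyl member one of -82.9 kcal/mol, so that the methoxy member lies 8.0 kcal/mol lower.

In a conductor-like polarizable continuum model of toluene the reaction energy of the methoxy member is -89.3 kcal/mol and that of the isopropyl member -81.5 kcal/mol: the methoxy member is lower in reaction energy by 7.8 kcal/mol.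

The difference, the isopropyl member's reaction energy less the methoxy member's, is what a formal exchange would cost or give: the isopropyl member's reaction forwards together with the methoxy member's backwards.

The methoxy member's reaction energy shifts by +1.6 kcal/mol between the gas phase and the conductor-like model of toluene; the isopropyl member's shifts by +1.4 kcal/mol: the difference goes from +8.0 kcal/mol to +7.8 kcal/mol, a change of 0.2 kcal/mol.

The count for this class covers 245 pairs built from 172 reactions: the median sizes are 1.2 kcal/mol for the shift of a reaction energy and 0.2 kcal/mol for the change of a difference; in eight pairs out of ten the change stays at 0.4 kcal/mol or less; 156 pairs can be ranked in the gas phase, and in the conductor-like model of toluene the ranking is unchanged in 147, reversed in none and lost, as too close, in 9; this pair was itself counted for the class.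

If a pair is a new one of this class, estimate the difference in the conductor-like model of toluene by the one in the gas phase; eight times out of ten the two lie within 0.4 kcal/mol; of the 156 ranked pairs the ranking survives in 147; a difference changes by 0.2 kcal/mol in the median, a reaction energy on its own shifts by 1.2 kcal/mol: at least twice as much; whether the continuum model is right in itself, these counts do not say.

Carried over unchanged, this pair's difference would be off by 0.2 kcal/mol, within the 0.4 kcal/mol allowed; in the gas phase as in the conductor-like model of toluene, the lower reaction energy belongs to the methoxy member.

How often such an estimate holds was counted on some computed cases of the class; for further cases it may hold less often.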